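The cyanomethyl member: `CO[C:5]1=[CH:8][C:2](=O)[C@@H:6]1CC#N>>CO/[C:5]([CH:8]=[C:2]=O)=[CH:6]/CC#N`. The tert-butoxy member: `CO[C:5]1=[CH:8][C:2](=O)[C@@H:6]1OC(C)(C)C>>CO/[C:5]([CH:8]=[C:2]=O)=[CH:6]/OC(C)(C)C`. The two reactions shown share their class: either one, taken from left to right as drawn, is an electrocyclic ring opening of a cyclobutenone to a vinylketene.

What stays the same in both: each left-hand side is a four-membered ring carrying a ketone and a methoxy group. The ring runs C2, C8, C5, C6 and back to C2, with the carbonyl oxygen on C2, the methoxy group on C5, a double bond between C5 and C8, and one hydrogen on C6. Each right-hand side is an open chain, and the carbonyl oxygen now ends a ketene unit at C2. For both members, the one bond that breaks is C2-C6. C8-C5 drops to a single bond. C2-C8 rises to a double bond, and C5-C6 rises to a double bond as well.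

The one group that changes sits on C6. The cyanomethyl member has a cyanomethyl group there, bound through its methylene carbon; the tert-butoxy member has a tert-butoxy group, bound through its oxygen. On the left-hand side the group stands directly on a ring atom of the breaking C2-C6 bond. On the right-hand side it stands directly on C6, one end of the new C5-C6 double bond.

At neither level is a structure relaxed again: reactants and products stand as optimised at B3LYP-D3(BJ)/def2-SVP; only the level changes; the reaction energies stay electronic and in the gas phase; two reaction energies within 1.0 kcal/mol of each other are too close to call; otherwise the more negative one is named as the lower; for both members the reaction energy is taken between the reactant and the product, each at its lowest located minimum, right-hand side less left-hand side.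

At B3LYP-D3(BJ)/def2-SVP the reaction energy of the cyanomethyl member is 2.2 kcal/mol and that of the tert-butoxy member -0.8 kcal/mol: a difference of 3.0 kcal/mol, and the tert-butoxy member lies lower.

The cyanomethyl member has a reaction energy of 0.5 kcal/mol at B3LYP-D3(BJ)/def2-TZVP, the tert-butoxy member one of -1.9 kcal/mol: the tert-butoxy member is lower in reaction energy by 2.4 kcal/mol.

The difference, the tert-butoxy member's reaction energy less the cyanomethyl member's, is itself a reaction energy: that of a formal exchange, the tert-butoxy member's reaction run forwards and the cyanomethyl member's run backwards.

As the level changes, the cyanomethyl member's reaction energy shifts by -1.7 kcal/mol, the tert-butoxy member's by -1.1 kcal/mol: the difference goes from -3.0 kcal/mol to -2.4 kcal/mol, a change of 0.6 kcal/mol.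

In this class, where 350 pairs of 307 reactions are counted, 0.7 kcal/mol is the median size of a difference's change, 1.9 kcal/mol that of a reaction energy's shift; in eight pairs out of ten the change is 1.4 kcal/mol or less; for the 259 pairs that can be ranked at B3LYP-D3(BJ)/def2-SVP, the ranking at B3LYP-D3(BJ)/def2-TZVP is the same in 220, reversed in none and too close to call in 39; that count includes this pair.

On a further pair from this class, carry the difference at B3LYP-D3(BJ)/def2-SVP over unchanged; eight times out of ten the difference at B3LYP-D3(BJ)/def2-TZVP lies within 1.4 kcal/mol of that; in 220 of the 259 ranked pairs the lower member stays the same; the 0.7 kcal/mol of a difference compares with 1.9 kcal/mol for a reaction energy on its own: at least double; the counts compare one setting with the other and give no verdict on either level.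

Held against that rule, this pair's difference changes by 0.6 kcal/mol, within the rule's 1.4 kcal/mol; and the tert-butoxy member keeps the lower reaction energy from B3LYP-D3(BJ)/def2-SVP to B3LYP-D3(BJ)/def2-TZVP.

How often such an estimate holds was counted on some computed cases of the class; for further cases it may hold less often.

B3LYP-D3(BJ)/def2-TZVP puts the reaction energies too low: on the same geometries ωB97M-V/def2-TZVP gives +4.4 kcal/mol for the cyanomethyl member and +2.1 kcal/mol for the tert-butoxy member. Whether the step for the tert-butoxy member is uphill or downhill therefore depends on the level.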